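Which bonds have to be made and broken in `CCC[C:5]#[N+:3][CH-:9][C:4]1=[C:6]([CH3:2])CCC1>>CCC/[CH:5]=[N:3]/[CH:9]=[C:4]1/CCC[C:6]1=[CH2:2]`?

The step drawn here, read from left to right, is a [1,6] shift of hydrogen from a methyl group, cis to the dipole on the far carbon of the vinyl group, to the nitrile carbon of a C-vinyl nitrile ylide, giving a 2-azatriene.

H2-C5 forms and H2-C2 breaks. The six atoms C2, C6, C4, C9, N3 and C5 are linked in that order, so H2 starts at one end of the row and ends on the other.

What sits at the reacting atoms in the reactant `CCC[C:5]#[N+:3][CH-:9][C:4]1=[C:6]([CH3:2])CCC1`? C2 is the methyl carbon on C6 and carries H2 and two further hydrogens. C6 and C4 are joined by the double bond of a five-membered carbon ring. C4 bears C9, which carries one hydrogen and the formal negative charge. C9 is bonded to N3, which carries the formal positive charge, and N3 is triply bonded to C5, which bears a propyl group.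

What is new in the product `[CH2:2]=[C:6]1CCC/[C:4]1=[CH:9]/[N:3]=[CH:5]/CCC`? C2-C6 rises to a double bond, a methylene end on the ring. C4-C9 rises to a double bond, and C6-C4 drops to a single bond. C5 now bears the former H2 and the propyl group and is doubly bonded to N3, and the formal charges are gone.

Counted from the reactant at its lowest located minimum: electronic energies, gas phase, geometries from B3LYP-D3(BJ)/def2-SVP throughout.

At B3LYP/def2-SVP this step's barrier is 17.9 kcal/mol, at B3LYP-D3(BJ)/def2-SVP 14.1 kcal/mol: a move by -3.8 kcal/mol. The class's own record, 166 steps computed alike: a median move of -1.9 kcal/mol, eight of ten from -3.2 kcal/mol to -0.7 kcal/mol: this step lies under the lower end of that span. The barrier at B3LYP/def2-SVP with the class's median added came within 1.3 kcal/mol of the barrier at B3LYP-D3(BJ)/def2-SVP in eight of ten or more of these steps: allow for as much on a next step of the class. Before anything is added, this step's two barriers stand 3.8 kcal/mol apart; the median puts the sum at 16.0 kcal/mol, a distance of 1.9 kcal/mol: outside the allowance. This step is itself among the 166 steps counted.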